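The question is how high the barrier of the step `[H]/[N:11]=[C:8](\C)[CH:4]=[CH2:1].O=[CH:7][NH2:2]>>C[C:8]1([NH2:11])[CH2:1][CH2:4]1.O=[C:7]=[NH:2]` stands, and what its transition state looks like. The forecaster saw the structures, the bonds that change, the level and the medium; every number of the calculation was hidden from it. Two molecules stand on the left of the arrow. Partner A is `[NH2:2][CH:7]=O`, which bears N2, H2, C7 and H7, and partner B is `[H]/[N:11]=[C:8](\C)[CH:4]=[CH2:1]`, which bears C1, C4, C8 and N11.

Reading the drawing, H7 passes from C7 to C4 and H2 passes from N2 to N11. Three bonds form, C4-H7, N11-H2 and C8-C1, and two break, C7-H7 and N2-H2. C8-N11 drops to a single bond, C4-C1 drops to a single bond and N2-C7 rises to a double bond. The methyl group stays on C8 and the oxygen stays on C7. C1, C4 and C8 thus end up in a three-membered ring with the methyl group and the amino group on C8, while partner A leaves as the cumulated chain of oxygen, C7 and N2. At the transition state the reacting atoms form a ring of eight atoms.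

The forecaster reasoned that partner B would have to bend until C8 and C1 approach. It expected H7 and H2 to bridge the two partners in that same moment, and it thought that this demand would fix the height of the barrier. The forecaster argued that the methyl group on C8 and partner A would resist rather than help. The forecaster judged the step to be close to thermoneutral and concerted. It concluded that the transition state should be central, with H7 and H2 both about midway between their two atoms. The forecaster expected N11-H2 to be somewhat longer than N2-H2 at that point.

The answer takes three things in turn: the height, the lengths around H2, and the progress of the bonds. The level is ωB97M-V/def2-TZVP//B3LYP-D3(BJ)/def2-SVP in the gas phase and the energies are given in electronic energy, unless something else is named; a barrier is counted from the separated molecules. The geometry method on its own yields a 54.3 kcal/mol barrier in electronic energy above the separated molecules at B3LYP-D3(BJ)/def2-SVP in the gas phase. The calculation places the step behind a 67.6 kcal/mol barrier in electronic energy above the separated molecules at ωB97M-V/def2-TZVP//B3LYP-D3(BJ)/def2-SVP in the gas phase. The blind forecast of 52.0 kcal/mol for the barrier in electronic energy above the separated molecules at ωB97M-V/def2-TZVP//B3LYP-D3(BJ)/def2-SVP in the gas phase lies 15.6 kcal/mol under the calculated value.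

Splitting the transition state into its two partners separates the costs. The electronic distortion energy of partner B at B3LYP-D3(BJ)/def2-SVP in the gas phase, 43.7 kcal/mol, is smaller than that of partner A, 118.5 kcal/mol. Against these costs stands an electronic interaction energy of -107.8 kcal/mol between the two distorted partners at the transition state at B3LYP-D3(BJ)/def2-SVP in the gas phase. Of the two frontier gaps, the gap from the HOMO of partner B to the LUMO of partner A at B3LYP-D3(BJ)/def2-SVP, 7.7 eV, is larger than the gap from the HOMO of partner A to the LUMO of partner B at B3LYP-D3(BJ)/def2-SVP, 5.9 eV.

Now H2 between the two nitrogens. The path ends with N11-H2 at 1.02 Å at the product end of the path, and its transition state has N11-H2 at 1.06 Å at the transition state. The forecast of 1.30 Å for N11-H2 is 0.24 Å longer than the calculated value. On the side of N2, the path starts with N2-H2 at 1.03 Å at the reactant end of the path, and the transition state has N2-H2 at 1.71 Å at the transition state. The forecast of 1.26 Å for N2-H2 is 0.45 Å shorter than the calculated value.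

The other hydrogen and the ring closure complete the geometry. H7 lies between C7-H7 at 1.44 Å and C4-H7 at 1.29 Å, and the ring closure shows C8-C1 at 2.20 Å.

Each forming and breaking bond can now be placed on a scale from its start to its end. The charges are IAO charges and the bond orders are of Wiberg's kind, in the IAO basis, at B3LYP-D3(BJ)/def2-SVP. Among the atoms of partner B, the ring end shows a charge of -0.23 e on C1 at the reactant end of the path and then a charge of -0.40 e on C1 at the transition state. On partner A the nitrogen shows a charge of -0.50 e on N2 at the reactant end of the path and then a charge of -0.59 e on N2 at the transition state. For the transfer of H2, N11-H2 stands at 78% of its change in bond order, and N2-H2 stands at 82% of its change in bond order. For the transfer of H7, C4-H7 stands at 57% of its change in bond order, and C7-H7 stands at 61% of its change in bond order. At the ring, C8-C1 stands at 28% of its change in bond order. Over all five bonds, on average the several forming and breaking bonds stand at 61% of their change in bond order, with a synchronicity of 0.85 at the transition state. As for the sequence along the path, along the path N2-H2 and N11-H2 change together, and along the path N11-H2 changes before C8-C1. The blind forecast that the transition state would be central does not hold: this is a late transition state.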